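A: How high is the barrier for this step?

B: Take the drawing first: `[CuH:3]<-1<-2(<-[P:5](CC[P]2(C)C)(C)C)<-[CH:2]([C@H](N)CCC(=O)N2CCC[C@H](C2)C(=O)OC)=[CH2:4]1>>[Cu:3]<-1(<-[P](C)(CC[P:5]1(C)C)C)[C@H:2]([CH3:4])[C@@H](CCC(N1C[C@@H](CCC1)C(=O)OC)=O)N`. The step is the shift of a hydride from copper to the end carbon of a bound alkene.

A: What sits on the copper?

B: At the start Cu3 holds bis(dimethylphosphino)ethane. That ligand closes a five-membered chelate ring with Cu3 through its phosphorus atoms, one of them P5, and each phosphorus carries two methyl groups. Cu3 also carries H3 and the alkene C2-C4, held side-on.

A: And what hangs on the alkene?

B: C4 is a terminal methylene. C2 bears a carbon with a primary amine, and the chain from that carbon ends in an amide of a six-membered nitrogen ring with a methyl ester.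

A: Which atoms move?

B: By the drawing, C4-H3 forms, and Cu3-H3 and Cu3-C4 break.

A: Which way round does the alkene add, and was any other site tried?

B: The drawing set the direction of addition, the calculation did not choose it, and the direction with Cu3 on C4 is not covered here. No other reactive group of the molecule was tested.

A: Which spin state applies, and which method?

B: All three points were treated with paired spins, as a singlet. The neural network potential OrbMol v2 yielded both energies and geometries; OrbMol v2 imitates ωB97M-V/def2-TZVPD, and a small network trained at this level on similar steps corrected geometries and energies alike.

A: How does the shape go along the path?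

B: Cu3-H3 moves from 1.59 Å before the step to 1.62 Å in the transition structure. C4-H3 moves from 1.62 Å in the transition structure to 1.09 Å after the step. Cu3-C4 runs from 2.14 Å through 2.09 Å in the transition structure to 2.95 Å. Before the step C2-C4 is 1.36 Å, at the transition state 1.43 Å, after the step 1.54 Å. Cu3-P5 runs from 2.25 Å at the saddle to 2.36 Å after the step.

A: What does the product look like?

B: C4 has become a methyl group on C2, and C2 is the carbon on copper. Cu3-C2 is 2.00 Å after the step.

A: Now the barrier?

B: Counting starts at the first minimum, with gas-phase electronic energy. The step takes a climb of 13.5 kcal/mol to the saddle point. The barrier comes from one starting conformer.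

A: Where does the end lie?

B: The end lies 11.9 kcal/mol below the start, and that leaves 25.4 kcal/mol for the reverse step.

A: And zero-point energy?

B: The electronic energies hold no zero-point energy, and a hydrogen moves in this step.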